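The reaction as drawn is `n1(C[CH:8]=[CH2:4])cnc2sc(C)c(-c3ccc(Cl)cc3)c2c1=O.C1(CCCCC1)[C:2]#[N+:6][O-:1]>>C1CCC([C:2]2=[N:6][O:1][C@H:8]([CH2:4]2)Cn2cnc3sc(c(c3c2=O)-c2ccc(Cl)cc2)C)CC1`. Read left to right, the step is a cycloaddition of a nitrile oxide to a terminal alkene.

On the left stand two molecules. The substrate is a ring with sulfur fused to a ring with two nitrogens, and it bears a methyl group, a chlorophenyl group and a ring carbonyl. One of its ring nitrogens carries an allyl chain. That chain ends in the double bond between C8 and C4: one methylene group links C8 to the ring nitrogen, and C4 is the terminal methylene carbon. The cyclohexyl nitrile oxide has a cyclohexyl ring on C2, a triple bond from C2 to N6 and a single bond from N6 to O1, with a formal plus charge on N6 and a formal minus charge on O1. On the right, C4-C2 and C8-O1 are new bonds. C4-C8 falls to a single bond, and C2-N6 is drawn as a double bond. The product carries a new five-membered ring that holds one oxygen and one nitrogen.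

The forecaster saw the structures, the bonds that change, the method and the questions, and no number. The forecaster thought that the methylene spacer should insulate the alkene from the fused rings. It reasoned that those rings should therefore have small electronic effect on the barrier. The forecaster judged that nitrile oxides should be reactive dipoles. It expected the large substrate and the cyclohexyl ring to gain dispersion contact at the saddle point, and that contact should bring the energy down further. The forecaster reasoned that C4-C2 should be the shorter forming bond at the saddle point, because carbon-carbon overlap should come sooner and the terminal carbon should be open to attack. It expected C8-O1 to be the longer one, because the substituted carbon and the oxygen end should bond later.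

Now the calculation. Behind both energies and geometries stands OrbMol v2, a neural network potential. The potential was built to copy ωB97M-V with def2-TZVPD. A small network taught on like steps at the potential's target DFT level corrected both geometries and energies. The measure is gas-phase electronic energy, from the isolated molecules.

Across the whole step the computation shows a -56.5 kcal/mol reaction energy between the separate, relaxed molecules of both sides. The climb to the saddle point comes out as a barrier of 5.8 kcal/mol. The blind guess of 10.0 kcal/mol for the barrier turned out 4.2 kcal/mol too high. The path was followed from one initial conformer.

Next come the bonds themselves. Charges and Wiberg bond orders stem from GFN2-xTB. The two forming bonds show a bond order of 0.28 for C4-C2 at the saddle point and a bond order of 0.18 for C8-O1. Alongside them stand a bond order of 1.70 for C4-C8, a bond order of 2.11 for C2-N6 and a bond order of 1.35 for N6-O1.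

The new ring has C4-C2 measuring 1.51 Å at the product end and a C8-O1 distance of 1.44 Å at the path's product end. The forming carbon-carbon bond shows C4-C2 measuring 2.14 Å at the transition state. The guess of 2.25 Å for C4-C2 ended up 0.11 Å too long. The forming carbon-oxygen bond shows C8-O1 of length 2.32 Å in the transition state. The guess of 2.40 Å for C8-O1 proved 0.08 Å too long.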